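`[Rh+2:2]<-1<-2<-3<-4([O:4]C(=[O:3])C(C)(C)C)(<-[cH]5[cH]1[cH]4[cH]2[cH-]53)<-[n:6]1c([C@](C)(O)c2ccc(OC)cc2)c2c(cccc2)nc1-c1[cH:1]occ1`

Start with what stays the same on both sides of the step: a quinazoline held to rhodium through N6, a furan on the carbon to one side of N6, and on the carbon to the other side a stereocentre carrying methyl, hydroxyl and a para-methoxyphenyl group. The tert-butyl group of the carboxylate also comes through untouched. Here is the whole step.

`[Rh+2:2]<-1<-2<-3<-4([O:4]C(=[O:3])C(C)(C)C)(<-[cH]5[cH]1[cH]4[cH]2[cH-]53)<-[n:6]1c([C@](C)(O)c2ccc(OC)cc2)c2c(cccc2)nc1-c1[cH:1]occ1>>[Rh+2:2]<-1<-2<-3<-4<-5([c:1]6c(cco6)-c6[n:6]1c(c1ccccc1n6)[C@](O)(c1ccc(cc1)OC)C)(<-[O:4]=C([OH:3])C(C)(C)C)<-[cH]1[cH]2[cH]5[cH-]4[cH]31`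

As drawn, the step is a metalation of an aromatic carbon by rhodium, with the proton passed to a bound carboxylate. What sits on the metal? The ligands of Rh2 at the start include cyclopentadienyl and pivalate. Which atoms move? As drawn, Rh2-C1 and H1-O3 form, and C1-H1 breaks. You will find C1 in the furan, between the ring oxygen and the carbon that carries the quinazoline. A neural network potential named OrbMol v2 produced both geometries and energies.

Now read the end of the step. A closed ring runs from the metal through C1, the neighbouring furan carbon and the quinazoline carbon to N6, and the pivalic acid stays on Rh2 through O4.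

What does the drawing leave open? First, where does C1 lie before anything happens? At the start C1 is within reach of Rh2, a contact that is not drawn. Next, what is the overall charge? The complex bears a single positive charge in all, and no counterion was included. And how did O3 come to hang free from the metal? Opening the carboxylate chelate comes before this step and is not in the barrier.

Now for the shape, beginning with the new metal-carbon bond. At the start Rh2-C1 is 2.41 Å, at the transition state 2.13 Å, at the end 1.97 Å. At the start C1-H1 is 1.07 Å, at the saddle point 1.32 Å. At the saddle point H1-O3 is 1.28 Å, at the end 0.98 Å. How is the hydrogen aligned as it travels? The angle C1-H1-O3 is 176° at the saddle. What do the other ligands around Rh2 do? Rh2-O4 goes from 2.04 Å at the start to 2.08 Å at the saddle and to 2.14 Å at the end, and Rh2-N6 moves from 2.17 Å through 2.24 Å at the saddle to 2.24 Å. The angle O4-Rh2-C1 is 91° at the transition state, and the angle N6-Rh2-C1 goes from 78° at the saddle point to 78° at the end.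

Where do the energies come from? OrbMol v2 was fitted to ωB97M-V/def2-TZVPD, and a small network trained at that level on similar steps corrected its electronic energies. And what is your zero? Values are gas-phase electronic energy, measured from the first minimum. From there you face a climb of 8.0 kcal/mol to the saddle point. One starting conformer underlies the barrier. The step ends 6.1 kcal/mol below its start, and that leaves you with a barrier that comes to 14.1 kcal/mol for the way back. Zero-point energy is left out of the electronic energies, and a hydrogen moves in this step. Just this one step of the cycle was computed.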